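`n1[c:8]([N:7]([C:2]([c:6]2cccc[cH:4]2)=[O:3])[CH2:5]CC)[cH:1]c(cc1C)C`

Start with the neighbours: C2 carries the carbonyl oxygen O3 and a phenyl ring at C6, and N7 carries a propyl chain at C5 and a dimethylpyridine ring at C8. Your question was this: what does it cost to turn C2-N7 in this molecule?

`n1[c:8]([N:7]([C:2]([c:6]2cccc[cH:4]2)=[O:3])[CH2:5]CC)[cH:1]c(cc1C)C`

The motion is a turn about the carbon-nitrogen bond of an N-aryl amide. The atoms stay bonded as drawn, and only the arrangement about C2-N7 changes. OrbMol v2 (a neural network potential) provided both geometries and energies.

Here is the blind forecast; the forecaster saw a note on the starting form, the drawing and the kind of step, and no number. It reasoned that C2-N7 was a partial double bond in a tertiary amide, and that turning it broke the overlap of the nitrogen lone pair with the carbonyl. It judged that overlap already weakened, as the electron-poor pyridine ring drew on the same lone pair and the phenyl at C2 donated into the carbonyl in competition with nitrogen. It added that the crowded nitrogen strained the starting form, while the saddle point relieved some crowding and let the lone pair spread partly into the pyridine ring, and it placed the barrier below that of a simple dialkyl amide. In the starting form it put C5 beside O3, with the two rings on one side, twisted and roughly face to face, the habitual choice of tertiary aryl amides, which spares the carbonyl oxygen from repulsion with the ring electrons. In the final form it saw C8 beside O3, the propyl chain facing the phenyl, and the pyridine free to turn almost coplanar, with the hydrogen on C1 aimed at O3 and the ring nitrogen turned away, a contact that won back much of the penalty and left that form only a little higher. At the saddle point it pictured the axis losing its double-bond character and stretching toward a single bond, with nitrogen pyramidalised.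

Now the calculation, beginning with the path. C5 and C8 trade places: C5 is on the side of O3 at the outset, C8 at the finish. At the top both groups on N7 lean toward O3, one on each face of the carbonyl plane. The torsion O3-C2-N7-C5 reads 79° at the top, against about 10° at the outset and about 155° at the finish, and at the outset the dihedral angle O3-C2-N7-C8 is about -160°, at the top -80°, at the finish about -10°.

Next, read the axis itself. At the outset C2-N7 is 1.38 Å, at the top 1.43 Å, at the finish 1.38 Å. The guess for the axis at the saddle point, 1.45 Å, came out 0.02 Å too long. C2-O3 runs from 1.22 Å through 1.20 Å at the top to 1.22 Å. The sum of the three bond angles at N7 reads about 355° at the top, against 359° at the outset and 357° at the finish. Only one of the two ways over the top was calculated.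

The rings take part too. A turn about C2-C6 comes with the motion: the departure from flat about C2-C6 moves from about 40° at the outset to about 5° at the top and to about 55° at the finish. N7-C8 turns as well on the way: the tilt about N7-C8, counted from flat, goes from about 50° at the outset to about 10° at the top and to about 20° at the finish.

OrbMol v2 stands in for ωB97M-V with def2-TZVPD. That brings us to your answer. Counting starts at the first minimum, in gas-phase electronic energy, if nothing else is said. The turn costs a barrier of 9.8 kcal/mol in electronic energy. The path began from a single starting conformer. The guess for the barrier in electronic energy, 13.0 kcal/mol, turned out 3.2 kcal/mol too high. The same step carries a free energy barrier of 9.6 kcal/mol at 298 K and one atmosphere (Grimme's treatment of low modes).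

Last, compare the two ends. Counted from the start, the final form is 2.5 kcal/mol higher in electronic energy. The free energy of the step at 298 K comes to 2.7 kcal/mol. The finish form faces a barrier of 7.3 kcal/mol in electronic energy for the way back. On the end minus the start in electronic energy the forecaster gave 1.5 kcal/mol, which is 1.0 kcal/mol too low.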